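Here is the problem as it is set: `C[CH:8](O)[C:6]1(C)C[N:9]1N>>C[C@H:8](O)[N@@+:9]1(N)C[C-:6]1C`. How high is the barrier of this step, and how long are C8-N9 and C6-C8 at the transition state? For the convention, energies are given in electronic energy at B3LYP-D3(BJ)/def2-SVP in the gas phase, unless something else is named, and a barrier is counted from the minimum at the reactant end of the path.

We start from the drawing. The reactant is a three-membered ring of two carbons and one nitrogen. C6 carries a methyl group and the hydroxyethyl carbon C8, and N9 carries an amino group. C6 and N9 are ring neighbours. C8-N9 forms and C6-C8 breaks, so C8 moves from one ring atom to the next. In the product N9 has four substituents and a formal positive charge, and C6 has a formal negative charge.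

What kind of saddle point goes with that? The forecaster reasoned that nothing in the molecule would spread the negative charge on C6. It thought that the hydroxyl group would help the migrating carbon only slightly, and that the gas phase would offer the separated charges no support. The barrier was therefore expected to exceed a costly reaction energy. The forecaster pictured C8 bridging the two ring atoms with both partial bonds stretched. It expected the new bond to be nearer its final length than the old bond to its starting length.

Now to the climb itself, where we find a barrier of 98.7 kcal/mol in electronic energy above the minimum at the reactant end of the path at B3LYP-D3(BJ)/def2-SVP in the gas phase. On that height, the blind forecast of 55.0 kcal/mol for the barrier in electronic energy above the minimum at the reactant end of the path at B3LYP-D3(BJ)/def2-SVP in the gas phase came out 43.7 kcal/mol too low. The product end lies at a 48.5 kcal/mol reaction energy in electronic energy between the minima at the two ends of the path at B3LYP-D3(BJ)/def2-SVP in the gas phase.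

For the geometry we need reference lengths, namely C6-C8 at 1.52 Å at the reactant end of the path and C8-N9 at 1.49 Å at the product end of the path. The optimised saddle point has C8-N9 at 1.85 Å and C6-C8 at 2.14 Å at the transition state. The forecast of 1.95 Å for C8-N9 came out 0.10 Å too long, which counts as a hit. As for the bond to the ring carbon, the forecast of 2.15 Å for C6-C8 came out 0.01 Å too long, which counts as a hit.

How far along are we there? A word on definitions: charges are IAO charges and bond orders are Wiberg bond orders in the IAO basis. By that count the two forming and breaking bonds have made 61% of their change in bond order on average at the transition state, and this is a late transition state.

The answer: a barrier of 98.7 kcal/mol in electronic energy above the minimum at the reactant end of the path at B3LYP-D3(BJ)/def2-SVP in the gas phase; C8-N9 at 1.85 Å and C6-C8 at 2.14 Å at the transition state.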